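`C[C:5](=[O:1])[C:10](CC#N)=[C:6]=[O:3].FC(F)(F)[CH:9]=[O:2]>>C[C:5]1=[C:10](CC#N)[C:6](=[O:3])[O:2][C@@H:9](C(F)(F)F)[O:1]1`

`COC(OC)[C:10](=[C:6]=[O:3])[C:5](C)=[O:1].FC(F)(F)[CH:9]=[O:2]>>COC(OC)[C:10]1=[C:5](C)[O:1][C@@H:9](C(F)(F)F)[O:2][C:6]1=[O:3]`

The pair shown is made of two reactions of a single class: from left to right as drawn, a [4+2] cycloaddition of an alpha-oxoketene with a carbonyl compound to a 1,3-dioxin-4-one each time.

The cyanomethyl member and the dimethoxymethyl member have the same aldehyde on the left-hand side, with a trifluoromethyl group on its carbonyl carbon C9 and with O2 as its oxygen. Beside it in each case stands an alpha-oxoketene: the ketene unit runs through C10, C6 and O3, and C10 also carries the ketone carbon C5, with its oxygen O1. The right-hand side of each reaction is a single molecule that contains a six-membered ring. That ring runs through C5, C10, C6, O2, C9 and O1, and back to C5. Two bonds are new on the right-hand side: O1-C9 and C6-O2. As drawn, each pair of atoms joined on the left-hand side stays joined on the right-hand side. O1-C5 drops to a single bond, C10-C6 drops to a single bond, and C9-O2 drops to a single bond. C5-C10 rises to a double bond.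

The one group that is changed stands on C10, an atom whose bonds change, on both sides of each reaction. In the cyanomethyl member it is a methylene carbon bearing a cyano group; in the dimethoxymethyl member it is a carbon bearing two methoxy groups and a hydrogen. On the left-hand side, C10 joins the ketene unit to the ketone carbon. On the right-hand side, C10 is the ring atom between C5 and C6, and the group lies outside the ring.

For both members the reaction energy is taken between the separate, relaxed molecules of the two sides, right-hand side less left-hand side; the reaction energies compared are electronic ones, from the single level B3LYP-D3(BJ)/def2-SVP; the same structures, those optimised in the gas phase, are used in both media; reaction energies are ranked with their signs, the more negative being the lower, and not ranked at 1.0 kcal/mol or less apart.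

The cyanomethyl member has a reaction energy of -37.5 kcal/mol in the gas phase, the dimethoxymethyl member one of -36.0 kcal/mol, so that the cyanomethyl member lies 1.5 kcal/mol lower.

Taken in a conductor-like polarizable continuum model of toluene, the reaction energy is -36.6 kcal/mol in the cyanomethyl member's case and -34.9 kcal/mol in the dimethoxymethyl member's: a difference of 1.7 kcal/mol, and the cyanomethyl member lies lower.

Run the dimethoxymethyl member's reaction forwards and the cyanomethyl member's backwards, on paper: the energy of that exchange is the dimethoxymethyl member's reaction energy less the cyanomethyl member's.

Putting the conductor-like model of toluene in place of the gas phase shifts the cyanomethyl member's reaction energy by +0.9 kcal/mol and the dimethoxymethyl member's by +1.1 kcal/mol; the difference reads +1.5 kcal/mol in the gas phase and +1.7 kcal/mol in the conductor-like model of toluene and so changes by 0.2 kcal/mol.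

For 824 pairs from 468 reactions of the class, signs aside, the median is 0.9 kcal/mol for a reaction energy's shift and 0.3 kcal/mol for a difference's change, and 0.6 kcal/mol bounds the change in eight pairs out of ten; a lower member is named in the gas phase in 551 pairs; in the conductor-like model of toluene that member stays lower in 524, gives way in none, and the call is too close in 27; this pair was itself counted.

If a further pair from the class is to be judged, no correction is applied: the difference in the gas phase is taken over in the conductor-like model of toluene, and eight times out of ten that misses by 0.6 kcal/mol or less; the lower member stays the lower in 524 of 551 pairs that can be ranked; single reaction energies are shifted at least twice as much, 0.9 kcal/mol against 0.3 kcal/mol in the median; the accuracy of the continuum model is not what these counts test.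

This pair: a change of 0.2 kcal/mol in the difference, within the 0.6 kcal/mol that covers eight pairs in ten; in the gas phase as in the conductor-like model of toluene, the lower reaction energy belongs to the cyanomethyl member.

How often such an estimate holds was counted on some computed cases of the class; for further cases it may hold less often.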